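Two bonds have to be made in `N#CC[N:7]=[N+:3]=[N-:4].C[C:5](Oc1ccccc1)=[CH2:9]>>C[C@@:5]1(Oc2ccccc2)[N:4]=[N:3][N:7](CC#N)[CH2:9]1`: N7-C9 and N4-C5. No atom leaves; everything in both molecules ends up in the product. Reading the drawing the way I read any scheme, N7 is the azide nitrogen carrying a methylene with the cyano group on it, and N4 is the terminal nitrogen. On the alkene, C9 is the plain methylene end, and C5 carries a methyl group and a phenoxy group. N7 joins C9, N4 joins C5, and the product has a ring of five atoms: N4, N3, N7, C9 and C5. As drawn, C9-C5 drops to a single bond, and N7-N3 drops to a single bond as well.

The step drawn here, read from left to right, is a 1,3-dipolar cycloaddition of an azide to an alkene.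

Two questions matter to me before I trust any computed figure. How high is the barrier? And what number does each level of theory give for that barrier and for the reaction energy? The saddle point and the minima on both sides were optimised at B3LYP-D3(BJ)/def2-SVP in the gas phase, and every other level here is a single point on those geometries. The setting, unless another is named: electronic energy, B3LYP-D3(BJ)/def2-SVP, the gas phase, with a barrier measured from the separated molecules.

On that footing the calculation has a barrier of 14.6 kcal/mol in electronic energy above the separated molecules at B3LYP-D3(BJ)/def2-SVP in the gas phase. For the overall change it has a reaction energy that comes to -30.7 kcal/mol in electronic energy between the separate, relaxed molecules of the two sides at B3LYP-D3(BJ)/def2-SVP in the gas phase.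

Now strip off the dispersion term and keep the basis set, and the calculation has a barrier of 24.0 kcal/mol in electronic energy above the separated molecules at B3LYP/def2-SVP//B3LYP-D3(BJ)/def2-SVP in the gas phase. Beside that barrier stands a reaction energy that comes to -21.2 kcal/mol in electronic energy between the separate, relaxed molecules of the two sides at B3LYP/def2-SVP//B3LYP-D3(BJ)/def2-SVP in the gas phase. At B3LYP-D3(BJ)/def2-SVP, in electronic energy, the D3(BJ) dispersion term lowers the barrier, counted from the separated molecules, by 9.4 kcal/mol.

Next I turn to M06-2X/6-311+G(d,p). This single point comes out with a barrier of 21.3 kcal/mol in electronic energy above the separated molecules at M06-2X/6-311+G(d,p)//B3LYP-D3(BJ)/def2-SVP in the gas phase. For the overall change it has a reaction energy that comes to -33.8 kcal/mol in electronic energy between the separate, relaxed molecules of the two sides at M06-2X/6-311+G(d,p)//B3LYP-D3(BJ)/def2-SVP in the gas phase. Set against B3LYP-D3(BJ)/def2-SVP, M06-2X/6-311+G(d,p)//B3LYP-D3(BJ)/def2-SVP raises the barrier, counted from the separated molecules, by 6.7 kcal/mol; both barriers are in electronic energy in the gas phase.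

Swapping the basis set brings me to M06-2X/def2-TZVP. The calculation there returns a barrier of 25.4 kcal/mol in electronic energy above the separated molecules at M06-2X/def2-TZVP//B3LYP-D3(BJ)/def2-SVP in the gas phase. The overall change comes with a reaction energy that comes to -28.9 kcal/mol in electronic energy between the separate, relaxed molecules of the two sides at M06-2X/def2-TZVP//B3LYP-D3(BJ)/def2-SVP in the gas phase. Set against B3LYP-D3(BJ)/def2-SVP, M06-2X/def2-TZVP//B3LYP-D3(BJ)/def2-SVP raises the barrier, counted from the separated molecules, by 10.8 kcal/mol; both barriers are in electronic energy in the gas phase.

That leaves ωB97X-D/6-311+G(d,p). This single point has a barrier of 21.2 kcal/mol in electronic energy above the separated molecules at ωB97X-D/6-311+G(d,p)//B3LYP-D3(BJ)/def2-SVP in the gas phase. Its figure for the overall change is a reaction energy that comes to -33.5 kcal/mol in electronic energy between the separate, relaxed molecules of the two sides at ωB97X-D/6-311+G(d,p)//B3LYP-D3(BJ)/def2-SVP in the gas phase. Set against B3LYP-D3(BJ)/def2-SVP, ωB97X-D/6-311+G(d,p)//B3LYP-D3(BJ)/def2-SVP raises the barrier, counted from the separated molecules, by 6.6 kcal/mol; both barriers are in electronic energy in the gas phase.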